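`c1(C#N)ccc(-c2cccc(c2)C[N:1]([C@H]2CN3[C@H](C(N(C3=O)c3cc(Cl)cc(c3)Cl)=O)C2)CCC[CH2:9][Br:7])cc1`

Let us put two bonds on the board, N1-C9 and C9-Br7, together with the step that holds them: `c1(C#N)ccc(-c2cccc(c2)C[N:1]([C@H]2CN3[C@H](C(N(C3=O)c3cc(Cl)cc(c3)Cl)=O)C2)CCC[CH2:9][Br:7])cc1>>c1(-c2ccc(C#N)cc2)cccc(c1)C[N+:1]1([C@H]2CN3[C@@H](C2)C(=O)N(c2cc(cc(c2)Cl)Cl)C3=O)[CH2:9]CCC1.[Br-:7]`. N1-C9 forms and C9-Br7 breaks. As drawn, the step is a displacement of bromide by an amine of the same chain, which closes a ring.

Now we read the neighbours of the reacting atoms. In the reactant N1 is a neutral nitrogen with three carbon substituents: a methylene that ties it to the two linked benzene rings with the cyano group, a ring carbon of the fused bicyclic unit, and a chain of four carbons. C9 is the terminal carbon of that chain, a methylene that bears Br7. In the product N1 has four carbon substituents, C9 among them, and a formal positive charge, while Br7 is a separate bromide anion. The product holds a new five-membered ring. The other substituents on N1 keep their bonds in the drawing.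

We have three questions on the board. How long are N1-C9 and C9-Br7 at the transition state? In what comes, Wiberg bond orders are those of GFN2-xTB. What bond orders do these two bonds have at the saddle point? And how high does the barrier lie?

We write two reference lengths beside each other: C9-Br7 at 1.95 Å at the reactant end, and N1-C9 at 1.53 Å at the path's end. The saddle point has 1.99 Å for N1-C9 and 2.55 Å for C9-Br7 at the saddle. For the bonding in that same structure we read an N1-C9 bond order of 0.36 and a C9-Br7 bond order of 0.52.

Now we turn to the energies. The neural network potential OrbMol v2 supplied both geometries and energies. For these numbers, the scale is gas-phase electronic energy, from the reactant-side minimum, where nothing else is named. The calculation yields a barrier of 30.9 kcal/mol. For the step as a whole we write down a reaction energy that comes to 6.7 kcal/mol between the path's two minima, with the products still together as an ion pair. The barrier rests on a single starting conformer. The potential imitates ωB97M-V in def2-TZVPD. The reaction energy is uphill only because nothing solvates the ions in the gas phase: in a polar solvent such a ring closure runs downhill, to the ammonium salt.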